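Trust only what can be checked on the drawing, and begin there: `COC(=O)[N-:8]/[N+:5](C)=[N:1]/C.N#CC[CH:7]=[CH2:6]>>COC(=O)[N:8]1[N:5](C)[N:1](C)[CH2:6][C@H:7]1CC#N`. In the left-hand partner three nitrogens form a chain, with N5 in the middle. N8 carries the methoxycarbonyl group and a formal negative charge. N5 carries a methyl group and a formal positive charge. N1, at the other end of the chain, carries a methyl group of its own and is drawn double to N5. In the alkene, C7 carries the cyanomethyl group, so the cyano group stands one carbon away from C7. C6 is a plain methylene end.

As drawn, from left to right, this step is a 1,3-dipolar cycloaddition of an azimine to an alkene.

What does the drawing demand? Two bonds form, N1-C6 and N8-C7. N1-N5 drops to a single bond, and C6-C7 drops to a single bond. The product as drawn holds a five-membered ring and carries no formal charges. In it, N8 keeps the methoxycarbonyl group, and N5 and N1 keep their methyl groups. C7 keeps the cyanomethyl group and is drawn as a stereocentre.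

Now the terms of the calculation. What follows is electronic energy at B3LYP-D3(BJ)/def2-SVP in the gas phase wherever nothing else is named, with each barrier counted from the complex of the two partners. Also, bond orders are Wiberg bond orders in the IAO basis.

Take the two pairs of atoms that must meet, N1 with C6 and N8 with C7. How far apart do they stand near the start of the stretch where the bonds change? At 4% of the stretch of the path in which the bonds change the electronic energy at B3LYP-D3(BJ)/def2-SVP in the gas phase is 4.7 kcal/mol above the complex of the two partners, with N1-C6 at 2.64 Å (bond order 0.06), N8-C7 at 2.61 Å (0.06).

N1-C6 and N8-C7 remain the bonds to watch, and N5 takes no new bond at all. Do N1 and N8 stand any nearer to their carbons by the middle of that stretch? At 50% of that stretch the energy is 14.7 kcal/mol, with N1-C6 at 2.11 Å (bond order 0.37), N8-C7 at 2.15 Å (0.31).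

The point at 50% of that stretch is not the path's end: its energy stands 44.8 kcal/mol above the minimum at the product end of the path. The whole step carries a -30.1 kcal/mol reaction energy in electronic energy between the minima at the two ends of the path at B3LYP-D3(BJ)/def2-SVP in the gas phase.

Where along the stretch does the transition state lie? The transition state comes at 55% of the stretch of the path in which the bonds change, and judged by how far the bond changes have come, the transition state is central.

How high must the system climb to reach it? The calculation finds a barrier in electronic energy above the complex of the two partners at B3LYP-D3(BJ)/def2-SVP in the gas phase that comes to 15.1 kcal/mol. Beside it stands a barrier in electronic energy above the complex of the two partners at ωB97M-V/def2-TZVP//B3LYP-D3(BJ)/def2-SVP in the gas phase that comes to 20.0 kcal/mol.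

The path has a single stage.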